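Look at the reaction as drawn, and keep your eye on the labels: `c1ccc(COCc2c(c(C)c(O)c(c2C=O)O)C[CH:9]=[CH2:5])cc1.[N+:4](#[C:6]C1CCCCC1)[O-:7]>>c1(C)c(C[C@H:9]2[O:7][N:4]=[C:6]([CH2:5]2)C2CCCCC2)c(c(C=O)c(O)c1O)COCc1ccccc1`. What sits on the reacting atoms? C5 is a terminal methylene carbon, and it carries hydrogens and C9. C9 carries one hydrogen and a methylene group, and that methylene group ties it to a benzene ring. The ring bears a methyl group, two hydroxyl groups, a formyl group and a benzyloxymethyl group. Now turn to the other molecule. C6 carries the cyclohexyl ring and is triply bonded to N4, and N4 is bonded to O7. You can read a formal plus charge on N4 and a formal minus charge on O7.

This is a cycloaddition of a nitrile oxide to a terminal alkene.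

What must change between the two sides? C5-C6 forms, and C9-O7 forms. C5-C9 becomes a single bond. C6-N4 is drawn as a triple bond in the reactant and as a double bond in the product, while N4-O7 is drawn as a single bond on both sides. Count the atoms of the new ring in the product and you get five, with the nitrogen and the oxygen next to each other. OrbMol v2 (a neural network potential) gave geometries and energies. The potential approximates ωB97M-V with def2-TZVPD. A small network trained on related steps at the potential's target DFT level corrected both geometries and energies.

So what do you want to ask of the transition state? How long are the new bonds there, and how far has each bond changed? The optimised structure shows lengths of 2.11 Å for C5-C6 and 2.32 Å for C9-O7 in the transition state. Hold those beside the finished ring, with C5-C6 measuring 1.50 Å at the path's product end and C9-O7 measuring 1.45 Å at the path's end.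

And the bond orders? Here GFN2-xTB yielded the Wiberg bond orders and the charges. The saddle point shows a C5-C6 bond order of 0.29 at the saddle point and a C9-O7 bond order of 0.19. Among the bonds present in the reactants, the same structure has a C5-C9 bond order of 1.67, a C6-N4 bond order of 2.11 and an N4-O7 bond order of 1.34.

Which molecule gives electrons to the other? In the calculation, the substrate has given up electron density at the saddle point, and the cyclohexyl nitrile oxide has taken up electron density at the saddle point.

Now you can ask how high the barrier is, and where the energy of the step comes out.

Counting starts at the isolated molecules, in gas-phase electronic energy.

The climb comes out as an activation barrier of 2.9 kcal/mol. For the whole step, the computation gives a reaction energy of -55.1 kcal/mol between the separate, relaxed molecules of both sides. The barrier belongs to a single starting conformer.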